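`C[C:6](=[CH2:8])[O:1][CH2:7][C:2]#[C:5]c1cccc([N+](=O)[O-])c1`

What does it do to this rearrangement if the group on C5 is a 3-nitrophenyl ring in one molecule and a (methoxycarbonyl)methyl group in the other?

Let us start with what the drawings show. The 3-nitrophenyl member runs as `C[C:6](=[CH2:8])[O:1][CH2:7][C:2]#[C:5]c1cccc([N+](=O)[O-])c1>>C[C:6]([CH2:8][C:5](c1cccc([N+](=O)[O-])c1)=[C:2]=[CH2:7])=[O:1]`, and the other member starts from `[CH2:8]=[C:6](C)[O:1][CH2:7][C:2]#[C:5]CC(=O)OC`. In both molecules C5 is an alkyne carbon bonded to C2, and C2 is joined through C7 to O1. That oxygen sits on the enol ether carbon C6, which carries the methylene end C8 and a methyl group. In the first molecule the ring is bonded directly to C5. In the second, C5 carries a methylene that bears a methyl ester. Now read the bonds: C8-C5 forms and O1-C7 breaks, and the reacting atoms make a ring of six atoms at the transition state. C6-O1 rises to a double bond, C8-C6 drops to a single bond, C2-C5 drops from a triple to a double bond and C7-C2 rises to a double bond, which leaves a ketone and an allene. The changed group thus sits directly on an atom that gains a bond.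

The forecaster reasoned that the saturated methylene would keep the ester out of conjugation with the alkyne and the forming allene. It expected that member to behave like an ordinary alkyl case. The forecaster reasoned that the ring on C5 would spread the density building at that carbon over itself. It expected this to stabilise the transition state more than the starting alkyne, with the meta nitro group sharpening the effect. The forecaster expected the 3-nitrophenyl member to have the lower barrier, and it guessed a definite size for the gap.

The level is ωB97M-V/def2-TZVP//B3LYP-D3(BJ)/def2-SVP in the gas phase, the energies are given in electronic energy and a barrier is counted from the reactant at its lowest located minimum, unless something else is named. Take the direction. The blind forecast that the 3-nitrophenyl member would have the lower barrier does not hold: the barrier in electronic energy above the reactant at its lowest located minimum at ωB97M-V/def2-TZVP//B3LYP-D3(BJ)/def2-SVP in the gas phase for the (methoxycarbonyl)methyl member, 30.1 kcal/mol, is lower than that for the 3-nitrophenyl member, 32.3 kcal/mol. And for the size of the difference, the blind forecast of 2.0 kcal/mol for the gap by which the 3-nitrophenyl member would lie below the other, both barriers taken in electronic energy above the reactant at its lowest located minimum at ωB97M-V/def2-TZVP//B3LYP-D3(BJ)/def2-SVP in the gas phase, came out 4.2 kcal/mol too large. Going from one member to the other, the barrier in electronic energy above the reactant at its lowest located minimum at ωB97M-V/def2-TZVP//B3LYP-D3(BJ)/def2-SVP in the gas phase of the 3-nitrophenyl member lies 2.2 kcal/mol above that of the (methoxycarbonyl)methyl member.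

Now we can look inside each transition state. Bond orders are Wiberg bond orders in the IAO basis, at B3LYP-D3(BJ)/def2-SVP. The group sits on C5, one end of the forming bond C8-C5. Look at that bond, and then at the breaking bond O1-C7, where C7 stands two bonds from C5. The two members are about the same in the C8-C5 distance, the O1-C7 distance, the share of its change in bond order that C8-C5 has made and the share of its change in bond order that O1-C7 has made, all at the transition state. Within each member, at the transition state of the (methoxycarbonyl)methyl member, C8-C5 and O1-C7 are about equally far along, and C8-C5 and O1-C7 are about equally far along at the transition state of the 3-nitrophenyl member. As for where the saddle point sits on the path, the transition state is early in both members.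

The step ends at the product, `C=C=C(CC(C)=O)c1cccc([N+](=O)[O-])c1` for the 3-nitrophenyl member and `C=C=C(CC(C)=O)CC(=O)OC` for the other. The reaction energy in electronic energy between the reactant and the product, each at its lowest located minimum at ωB97M-V/def2-TZVP//B3LYP-D3(BJ)/def2-SVP in the gas phase for the (methoxycarbonyl)methyl member, -26.0 kcal/mol, is lower than that for the 3-nitrophenyl member, -23.8 kcal/mol. Seen from the method that supplied the geometries, the barrier in electronic energy above the reactant at its lowest located minimum at B3LYP-D3(BJ)/def2-SVP in the gas phase for the 3-nitrophenyl member, 27.9 kcal/mol, is higher than that for the (methoxycarbonyl)methyl member, 25.3 kcal/mol.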